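What sits at the reacting atoms of the alkyne `CC(C)(c1ccc(Cl)cc1)[C:7]#[CH:9]`? C9 is the terminal carbon and carries one hydrogen. C7, its partner in the triple bond, carries a carbon that bears two methyl groups and a para-chlorophenyl ring.

What is the second molecule? `Cl[B:6](Cl)[Cl:2]` is boron trichloride: B6 carries three chlorines, and Cl2 is the one that reacts.

The whole step as drawn is `CC(C)(c1ccc(Cl)cc1)[C:7]#[CH:9].Cl[B:6](Cl)[Cl:2]>>CC(C)(c1ccc(Cl)cc1)/[C:7](=[CH:9]/[Cl:2])[B:6](Cl)Cl`.

As drawn, from left to right, this step is a haloboration of an alkyne, boron and the halogen adding to one side over four centres.

Which bonds are new on the product side? C7-B6 forms, and C9-Cl2 forms.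

Which bond is gone? B6-Cl2 breaks: Cl2 passes from B6 to C9.

What becomes of the link between the two alkyne carbons? C7-C9 is drawn as a triple bond in the alkyne and as a double bond in the product.

What stands at each end of that double bond in the single product molecule, `CC(C)(c1ccc(Cl)cc1)/[C:7](=[CH:9]/[Cl:2])[B:6](Cl)Cl`? C7 holds B6 and the carbon with the two methyl groups and the aryl ring. C9 holds Cl2 and its hydrogen. B6 is bonded to C7 and to two chlorines.

How do these groups lie across the double bond? As drawn, Cl2 stands cis to B6, and the hydrogen on C9 stands cis to the carbon with the methyl groups.

Is there a formal charge on either side? None is drawn on any atom.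

By reaction energy is meant the difference between the separate, relaxed molecules of the two sides; the comparison is of electronic energies in the gas phase; both levels are run on one set of geometries, from B3LYP-D3(BJ)/def2-SVP.

At M06-2X/def2-TZVP this step's reaction energy is -14.1 kcal/mol; at ωB97M-V/def2-TZVP it is -15.7 kcal/mol; that is a shift of -1.6 kcal/mol.

Within the class, over 87 counted steps, the median shift is -1.3 kcal/mol, with eight of ten between -1.8 kcal/mol and -0.6 kcal/mol; this step, one of those counted, lies inside that span.

With a further step of this class in hand, take 1.3 kcal/mol off the value at M06-2X/def2-TZVP, and the result estimates that step's reaction energy at ωB97M-V/def2-TZVP, with a margin of 0.7 kcal/mol (how far that span reaches from its median); it is the shift's spread that the margin measures: how near either level comes to the true value is another matter; 0.7 kcal/mol of margin on a median of 1.3 kcal/mol is more than half: what carries to a further step is the direction of the shift more than its size.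

On this step: -14.1 kcal/mol less 1.3 kcal/mol gives -15.4 kcal/mol; at ωB97M-V/def2-TZVP the calculation gives -15.7 kcal/mol, a gap of 0.3 kcal/mol, inside the margin; the rule aside, 1.6 kcal/mol separates the value at M06-2X/def2-TZVP from the value at ωB97M-V/def2-TZVP.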